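`C/[N:5]=[CH:4]/[O:2][C:9](=O)c1ccc(C(F)(F)F)cc1`

The bonds to be made and broken are N5-C9, which forms, and O2-C9, which breaks, in the reaction `C/[N:5]=[CH:4]/[O:2][C:9](=O)c1ccc(C(F)(F)F)cc1>>C[N:5]([CH:4]=[O:2])[C:9](=O)c1ccc(C(F)(F)F)cc1`. The step drawn here, read from left to right, is a Mumm rearrangement. The reactant is one open-chain molecule with no second partner. N5 carries a methyl group and is joined to C4 by a double bond. C4 bears one hydrogen and is singly bonded to O2. O2 links C4 to C9, the carbonyl carbon of a benzoyl group. The six-membered benzene ring on C9 carries a trifluoromethyl group para to C9. The atoms of the chain run N5, C4, O2, C9, with two atoms between the nitrogen and the carbonyl carbon that are to be bonded. C9 is the atom at which the two drawn bond changes meet: it holds O2 on the left side of the arrow and N5 on the right. Two further bonds of the chain differ between the two drawings: C4-O2 rises to a double bond and C4-N5 drops to a single bond. The product is an imide. Its N5 bears the methyl group and two carbonyl carbons, C4 and C9, and O2 is now the carbonyl oxygen of a formyl group at C4. The class here is one where one molecule passes through the saddle point; the barriers stand above the reactant at its lowest located minimum, and B3LYP-D3(BJ)/def2-SVP, gas phase, supplied energies, geometries and harmonic frequencies. A barrier with zero-point energy is the electronic barrier plus the change in the energy that vibrations retain at absolute zero. This step's barrier goes from 22.4 kcal/mol in electronic energy to 21.6 kcal/mol with zero-point energy: by -0.8 kcal/mol. Among 155 steps of this class the correction runs from -1.1 kcal/mol to -0.6 kcal/mol in four cases of five, with -0.8 kcal/mol as its median; the step told here lies inside that range. Expect a further step's barrier with zero-point energy to be its electronic barrier less 0.8 kcal/mol, with a margin of 0.3 kcal/mol, as in at least four of five counted steps of the class. 22.4 kcal/mol less 0.8 kcal/mol leaves 21.6 kcal/mol; computed: 21.6 kcal/mol; the gap, 0.0 kcal/mol, lies inside the margin.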